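The first partner, `COC(=O)[C:3](C#N)=[N+:7]=[N-:9]`, is a diazo compound. Its carbon C3 carries a methyl ester group and a cyano group and is joined by a drawn double bond to N7, which bears a formal positive charge. N7 in turn is joined by a double bond to the terminal N9, which bears the formal negative charge. The second partner, `C[CH:1]=[CH2:8]`, is propene: C1 carries the methyl group and one hydrogen, and C8 is the unsubstituted methylene end. In the product `COC(=O)[C@:3]1(C#N)[N:7]=[N:9][CH2:8][C@@H:1]1C` these five atoms make up a five-membered ring in which C3 is a quaternary carbon still holding the ester group and the cyano group, and C1 next to it still holds the methyl group.

Reading the two sides against each other gives the list of changes. C3-C1 forms and N9-C8 forms. C3-N7 drops to a single bond, and C1-C8 drops to a single bond. N7 and N9 stay joined by a drawn double bond on both sides, and both formal charges are gone in the product. At the transition state the reacting atoms form a ring of five atoms, with the ester carbonyl group s-cis to the C3-N7 bond.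

Several things remain open. How long are the two new contacts at the start of the stretch in which the bonds change, and what does the energy amount to there? Where on this stretch does the transition state lie? How high is the barrier? At which points of the stretch do the two new bonds pass the middle of their change?

Two conventions come in here: bond orders are Wiberg bond orders in the IAO basis and charges are IAO charges, and energies are given in electronic energy at B3LYP-D3(BJ)/def2-SVP in the gas phase, unless something else is named, and a barrier is counted from the complex of the two partners.

The place to start is the reactant end of the stretch, with the two gaps between the partners, the one from the substituted diazo carbon to the methyl-bearing alkene carbon and the one from the terminal nitrogen to the methylene end. In the calculation, 5% into the stretch of the path in which the bonds change, the electronic energy at B3LYP-D3(BJ)/def2-SVP in the gas phase stands at 10.9 kcal/mol above the complex of the two partners; C3-C1 is 2.69 Å long (bond order 0.05), N9-C8 is 2.47 Å long (0.07).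

Next comes the shape of the profile beyond this point. According to the computed path, the path has a single stage, and the transition state lies at 45% of the stretch of the path in which the bonds change. For the position of this saddle point, judged by how far the bond changes have come, the transition state is early. The climb to it comes out as a barrier of 21.6 kcal/mol in electronic energy above the complex of the two partners at B3LYP-D3(BJ)/def2-SVP in the gas phase. A single-point energy on the same geometries gives a barrier of 25.6 kcal/mol in electronic energy above the complex of the two partners at ωB97M-V/def2-TZVP//B3LYP-D3(BJ)/def2-SVP in the gas phase.

The same two contacts are then worth a look just past the top of the profile. There, 49% into the stretch of the path in which the bonds change, the electronic energy at B3LYP-D3(BJ)/def2-SVP in the gas phase stands at 21.4 kcal/mol above the complex of the two partners; C3-C1 is 2.26 Å long (bond order 0.37), N9-C8 is 2.01 Å long (0.49).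

What is left is the question of the middle of each change. For the nitrogen-carbon contact, N9-C8 reaches half of its change at 50% of the stretch of the path in which the bonds change. For the carbon-carbon contact, C3-C1 reaches half of its change at 57% of that stretch.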